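`C/[N:7]=[CH:9]/[CH:4]=[CH:3]\[CH3:1]`

A: As drawn, the reactant has a methyl group, C1, on C3, and C3 is double-bonded to C4. C4 is joined to C9, C9 is double-bonded to N7, and N7 carries a second methyl group.

B: And the whole change?

A: Drawn in full, the step is `C/[N:7]=[CH:9]/[CH:4]=[CH:3]\[CH3:1]>>C[NH:7]/[CH:9]=[CH:4]\[CH:3]=[CH2:1]`. As drawn, from left to right, this step is a [1,5] sigmatropic shift of hydrogen from a methyl group, cis to the imine carbon and facing the lone pair of nitrogen, to the nitrogen of a 1-azadiene, giving a dienamine.

B: Which bonds change?

A: H1-N7 forms and H1-C1 breaks. C1-C3 rises to a double bond, C4-C9 rises to a double bond, C3-C4 drops to a single bond, and C9-N7 drops to a single bond.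

B: How high would one put the barrier from the structures alone?

A: The forecaster judged the shift costly, because the H1-C1 bond of what it mistook for an unactivated methyl group, which is in fact allylic, would have to be largely broken. It reasoned that the nitrogen end should help somewhat, since the hydrogen would travel with partly protonic character. It expected that help to take something off the barrier of an all-carbon analogue.

B: And the energy of the product?

A: The forecaster argued that imines should sit below their enamine tautomers. It expected the move of the alkene to the terminal position to cost a little more. It thought the lone pair conjugating into the diene would repay only part of that, so the step should be uphill.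

B: Now the calculation.

A: For the numbers, unless something else is named, barriers are counted from the reactant at its lowest located minimum and given in electronic energy, in the gas phase, at ωB97M-V/def2-TZVP//B3LYP-D3(BJ)/def2-SVP. On that footing, the calculation finds a barrier of 29.4 kcal/mol in electronic energy above the reactant at its lowest located minimum at ωB97M-V/def2-TZVP//B3LYP-D3(BJ)/def2-SVP in the gas phase. The blind forecast of 36.0 kcal/mol for the barrier in electronic energy above the reactant at its lowest located minimum at ωB97M-V/def2-TZVP//B3LYP-D3(BJ)/def2-SVP in the gas phase was 6.6 kcal/mol too high.

B: That is the bare electronic energy. What is zero-point energy?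

A: Zero-point energy is the vibrational energy that a molecule keeps even at absolute zero. Including it brings a barrier of 26.7 kcal/mol in electronic energy with zero-point energy above the reactant at its lowest located minimum at ωB97M-V/def2-TZVP//B3LYP-D3(BJ)/def2-SVP in the gas phase.

B: Enthalpy?

A: That kind of energy shows a barrier of 26.0 kcal/mol in enthalpy above the reactant at its lowest located minimum at ωB97M-V/def2-TZVP//B3LYP-D3(BJ)/def2-SVP in the gas phase.

B: And free energy?

A: The harmonic treatment yields a barrier of 27.7 kcal/mol in free energy (harmonic, 1 atm) above the reactant at its lowest located minimum at ωB97M-V/def2-TZVP//B3LYP-D3(BJ)/def2-SVP in the gas phase. Changing the standard state gives a barrier of 27.7 kcal/mol in free energy (harmonic, 1 M) above the reactant at its lowest located minimum at ωB97M-V/def2-TZVP//B3LYP-D3(BJ)/def2-SVP in the gas phase. Treating the low modes apart gives a barrier of 27.6 kcal/mol in free energy (low modes after Grimme, 1 atm) above the reactant at its lowest located minimum at ωB97M-V/def2-TZVP//B3LYP-D3(BJ)/def2-SVP in the gas phase. The same treatment at the other standard state leaves a barrier of 27.6 kcal/mol in free energy (low modes after Grimme, 1 M) above the reactant at its lowest located minimum at ωB97M-V/def2-TZVP//B3LYP-D3(BJ)/def2-SVP in the gas phase.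

B: Same geometries, other levels?

A: With the saddle point and the minima on both sides kept as optimised at B3LYP-D3(BJ)/def2-SVP, the barrier in electronic energy above the reactant at its lowest located minimum in the gas phase comes to 26.0 kcal/mol at B3LYP-D3(BJ)/def2-SVP, 28.3 kcal/mol at M06-2X/6-311+G(d,p), 24.0 kcal/mol at PBE0-D3(BJ)/def2-SVP, 28.9 kcal/mol at ωB97X-D/def2-TZVP and 29.4 kcal/mol at ωB97M-V/def2-TZVP. Against the geometry's own level, going from B3LYP-D3(BJ)/def2-SVP to M06-2X/6-311+G(d,p)//B3LYP-D3(BJ)/def2-SVP, in electronic energy in the gas phase, raises the barrier, counted from the reactant at its lowest located minimum, by 2.3 kcal/mol. Next, going from B3LYP-D3(BJ)/def2-SVP to ωB97X-D/def2-TZVP//B3LYP-D3(BJ)/def2-SVP, in electronic energy in the gas phase, raises the barrier, counted from the reactant at its lowest located minimum, by 2.9 kcal/mol. Then, going from B3LYP-D3(BJ)/def2-SVP to PBE0-D3(BJ)/def2-SVP//B3LYP-D3(BJ)/def2-SVP, in electronic energy in the gas phase, lowers the barrier, counted from the reactant at its lowest located minimum, by 2.0 kcal/mol.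

B: Where does the step lead?

A: The path ends on a 2.8 kcal/mol reaction energy in electronic energy between the minima at the two ends of the path at ωB97M-V/def2-TZVP//B3LYP-D3(BJ)/def2-SVP in the gas phase. The same two minima show a 2.4 kcal/mol reaction energy in electronic energy between the minima at the two ends of the path at B3LYP-D3(BJ)/def2-SVP in the gas phase. The step comes to a 2.4 kcal/mol reaction energy in electronic energy between the reactant and the product, each at its lowest located minimum at ωB97M-V/def2-TZVP//B3LYP-D3(BJ)/def2-SVP in the gas phase. The blind forecast of 4.0 kcal/mol for the reaction energy in electronic energy between the reactant and the product, each at its lowest located minimum at ωB97M-V/def2-TZVP//B3LYP-D3(BJ)/def2-SVP in the gas phase was 1.6 kcal/mol too high, which counts as a hit.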